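Student: How high is the barrier for `C=CC[N+:7](=[CH2:8])[O-:2].CCO[C:5](C)=[CH2:4]>>C=CC[N:7]1[CH2:8][C@@:5](C)(OCC)[CH2:4][O:2]1`, and what does its transition state look like?

Tutor: Seeing only these structures, the forecaster pictured a ring closing: O2, N7 and C8 of one molecule would span the double bond of the other. The step drawn here, read from left to right, is a 1,3-dipolar cycloaddition of a nitrone to an alkene. In the drawing, partner A is `C=CC[N+:7](=[CH2:8])[O-:2]`, which bears O2, N7 and C8, and partner B is `[CH2:4]=[C:5](C)OCC`, which bears C4 and C5. Two bonds form, C8-C5 and O2-C4. The ring that closes has five atoms: O2, N7, C8, C5 and C4. C5 bears a methyl and an ethoxy group, while C4 and C8 are methylene ends.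

Now follow the reasoning from there. The forecaster reasoned that C8 carries no substituent, so it should be the electrophilic end of the dipole. The forecaster expected the ethoxy group to push electron density toward C4 and to leave C5 partly positive. It reasoned that the drawn pairing would then be the electronically less natural one, because the nucleophilic C4 would go to the oxygen and not to the electrophilic C8. The forecaster judged that C5 would become a quaternary center, and that the approach of C8 would be harder there. Both points were expected to push the barrier up. It thought that C8-C5 would be the longer of the two forming bonds, and that O2-C4 would be somewhat further along at the unencumbered terminal carbon. It expected neither bond to be far advanced. The forecaster concluded that the transition state should be central.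

Let us turn to the calculation, where the path runs in one stage. Take the geometry first, one new bond at a time. The optimised saddle point shows C8-C5 measuring 2.09 Å at the transition state. The forecast of 2.32 Å for C8-C5 came out 0.23 Å too long. The product holds C8-C5 measuring 1.55 Å at the product end of the path. On the other side of the ring, the structure has O2-C4 measuring 2.12 Å at the transition state. The forecast of 2.12 Å for O2-C4 came out exactly right, which counts as a hit. In the product there is O2-C4 measuring 1.44 Å at the product end of the path.

Bond orders come next, and by bond order is meant the Wiberg bond order in the IAO basis, by charge the IAO charge, at B3LYP-D3(BJ)/def2-SVP. The transition state has a C8-C5 bond order of 0.43 at the transition state and an O2-C4 bond order of 0.37. In the drawing, C8-N7 drops to a single bond and C5-C4 drops to a single bond. The bonds already present in the partners show a C8-N7 bond order of 1.33, a C5-C4 bond order of 1.45 and an N7-O2 bond order of 1.22. Put as progress, C8-C5 has made 45% of its change in bond order, and O2-C4 has made 39% of its change in bond order. By this measure C8-C5 is slightly ahead, so the guess that O2-C4 would be further along does not hold. The two forming bonds have made 42% of their change in bond order on average. On the place of the transition state along the path, the blind forecast that the transition state would be central holds: the transition state is central. Charge is a further question: the saddle point carries a net charge of 0.01 e on partner A at the transition state and a net charge of -0.01 e on partner B at the transition state.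

Let us weigh the energy now. Here the level is ωB97M-V/def2-TZVP//B3LYP-D3(BJ)/def2-SVP in the gas phase, energies are told in free energy (harmonic, 1 M) and a barrier is measured from the complex of the two partners, save where something else is named. Across the whole step the calculation has a -14.9 kcal/mol reaction energy between the minima at the two ends of the path, in free energy (harmonic, 1 M) at ωB97M-V/def2-TZVP//B3LYP-D3(BJ)/def2-SVP in the gas phase. To see what the climb is made of, start with the cost of shape, which is 17.8 kcal/mol of electronic energy to distort partner A into its transition-state shape at B3LYP-D3(BJ)/def2-SVP in the gas phase. Partner B takes 17.7 kcal/mol of electronic energy to distort partner B into its transition-state shape at B3LYP-D3(BJ)/def2-SVP in the gas phase. The two partners then meet with an electronic interaction energy of -19.3 kcal/mol between the two distorted partners at the transition state at B3LYP-D3(BJ)/def2-SVP in the gas phase. The 17.8 kcal/mol of electronic energy to distort partner A, the 17.7 kcal/mol of electronic energy to distort partner B and the electronic interaction energy of -19.3 kcal/mol between them add up to the barrier of 16.2 kcal/mol in electronic energy above the separated molecules at B3LYP-D3(BJ)/def2-SVP in the gas phase. Your first question concerned the climb from the complex of the two partners, and for that the calculation arrives at a barrier that comes to 28.3 kcal/mol above the complex of the two partners, in free energy (harmonic, 1 M) at ωB97M-V/def2-TZVP//B3LYP-D3(BJ)/def2-SVP in the gas phase. The blind forecast of 24.5 kcal/mol for the barrier in free energy (harmonic, 1 M) above the complex of the two partners at ωB97M-V/def2-TZVP//B3LYP-D3(BJ)/def2-SVP in the gas phase came out 3.8 kcal/mol too low.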